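`C[C:5](C)([CH2:6][CH:4]=[CH2:2])[CH:9]=[CH2:3]`

Look with me at the bonds that have to be made and broken. C2-C3 forms, and C6-C5 breaks. Those are the two single bonds at stake, and you can find them yourself in the labelled reaction `C[C:5](C)([CH2:6][CH:4]=[CH2:2])[CH:9]=[CH2:3]>>C[C:5](C)=[CH:9][CH2:3][CH2:2][CH:4]=[CH2:6]`.

What goes along with them? In the drawn structures C4-C6 rises to a double bond and C5-C9 rises to a double bond. C2-C4 drops to a single bond, and C9-C3 drops to a single bond. Count the reacting atoms: C2, C3, C9, C5, C6 and C4. That makes a ring of six atoms at the transition state, and the shape that belongs to this saddle point is a boat. Note also where the two methyl groups sit: on C5, which is a saturated carbon with four carbon neighbours in `C=CCC(C)(C)C=C` and an alkene carbon in `C=CCCC=C(C)C`.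

Now the questions. How high is the barrier? And when somebody says the barrier, which number is meant? One saddle point can carry several, all of them correct, and you need a convention before you quote any.

Here it is: what follows is electronic energy at ωB97M-V/def2-TZVP on geometries from B3LYP-D3(BJ)/def2-SVP in the gas phase wherever nothing else is named, with each barrier counted from the reactant at its lowest located minimum.

For the bare climb the calculation gives a barrier of 47.3 kcal/mol in electronic energy above the reactant at its lowest located minimum at ωB97M-V/def2-TZVP//B3LYP-D3(BJ)/def2-SVP in the gas phase.

What happens when the vibrations get their zero-point share? By the calculation, going from electronic energy to electronic energy with zero-point energy lowers the barrier by 1.4 kcal/mol. Take the thermal terms along as well, and the calculation says that going from electronic energy to enthalpy lowers the barrier by 1.8 kcal/mol.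

And the free energy? With every mode treated as harmonic, the calculation arrives at a barrier of 46.7 kcal/mol in free energy (harmonic, 1 atm) above the reactant at its lowest located minimum at ωB97M-V/def2-TZVP//B3LYP-D3(BJ)/def2-SVP in the gas phase. Set beside the starting figure, going from electronic energy to free energy (harmonic, 1 atm) moves the barrier by 0.6 kcal/mol, which counts as about the same.

You know that soft vibrations are a weak point of the harmonic treatment. What does the other treatment of them give? The calculation yields a barrier of 46.5 kcal/mol in free energy (low modes after Grimme, 1 atm) above the reactant at its lowest located minimum at ωB97M-V/def2-TZVP//B3LYP-D3(BJ)/def2-SVP in the gas phase.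

One choice is left, the standard state. For a dissolved species the standard state of a free energy is a fixed reference concentration of one mole per litre, where a gas is referred to a fixed reference pressure. Does that choice touch this step, where one molecule goes in and one saddle point comes out? With the reference changed, the calculation gives a barrier of 46.5 kcal/mol in free energy (low modes after Grimme, 1 M) above the reactant at its lowest located minimum at ωB97M-V/def2-TZVP//B3LYP-D3(BJ)/def2-SVP in the gas phase.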